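`C[C:3]#[N+:1][S-:2].CC(C)N(C)[C:4]#[N:6]`

A methyl group sits on C3 of the first molecule, where C3 is triply bonded to N1, and N1 carries S2, with a formal plus charge on N1 and a formal minus charge on S2. On C4 of the second molecule sits an amine nitrogen bearing a methyl group and an isopropyl group, and C4 is triply bonded to N6. The reaction as drawn is `C[C:3]#[N+:1][S-:2].CC(C)N(C)[C:4]#[N:6]>>CC(C)N(C)[c:4]1[s:2][n:1][c:3](C)[n:6]1`.

The step drawn here, read from left to right, is a 1,3-dipolar cycloaddition of a nitrile sulfide to a nitrile.

Which atoms of each molecule take part? The nitrile sulfide takes part with its three atoms C3, N1 and S2, the nitrile with its two atoms C4 and N6.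

What is new on the product side? Two bonds form. C3-N6 links the carbon that carries the methyl group to the nitrile nitrogen, and S2-C4 links the sulfur to the carbon that carries the amine nitrogen.

What is gone? No bond breaks in the drawing. C3-N1 and N6-C4 are triple bonds on the left and ring bonds on the right, and the formal charges on N1 and S2 are absent on the right.

What is the product? It is one neutral molecule with a five-membered ring of one sulfur, two nitrogens and two carbons. The sulfur has N1 and C4 as neighbours, and C3 stands between the two nitrogens.

The geometries come from B3LYP-D3(BJ)/def2-SVP and stay the same at both levels; the comparison is of electronic energies in the gas phase; by reaction energy is meant the difference between the separate, relaxed molecules of the two sides.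

For this step the calculation gives a reaction energy of -57.8 kcal/mol at M06-2X/def2-TZVP and of -63.7 kcal/mol at ωB97M-V/def2-TZVP; the shift is -5.9 kcal/mol.

Within the class, over 61 counted steps, the shift has its median at -5.0 kcal/mol; -5.6 kcal/mol to -4.2 kcal/mol holds eight of ten; this step is among those counted and lies under that span.

On a further step of the class, take 5.0 kcal/mol off its reaction energy at M06-2X/def2-TZVP to estimate the one at ωB97M-V/def2-TZVP, with a margin of 0.8 kcal/mol, that span's farthest reach from its median; such a margin covers the move from one level to the other and says nothing of the error left at the second.

Applied to this step, the rule turns -57.8 kcal/mol into -62.8 kcal/mol (less 5.0 kcal/mol), against -63.7 kcal/mol at ωB97M-V/def2-TZVP; the two values lie 0.9 kcal/mol apart, outside the margin.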